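`FC(F)(F)c1cccc(C[S@H+:7][SiH2-:3])c1`

The sulfur atom S7 carries three groups as drawn: the hydrogen H7, the silicon atom Si3, and a methylene group that links it to a benzene ring. That ring has a trifluoromethyl group in the meta position. S7 bears a formal positive charge, while Si3 holds two further hydrogens and a formal negative charge. The step as drawn is `FC(F)(F)c1cccc(C[S@H+:7][SiH2-:3])c1>>FC(F)(F)c1cccc(C[S:7][SiH3:3])c1`. On the right both formal charges are gone, and Si3 holds three hydrogens. Si3-H7 forms and S7-H7 breaks.

The step drawn here, read from left to right, is a shift of a hydrogen from sulfur to silicon in the Lewis adduct of a silylene with a single thiol molecule, the second half of the insertion into the S-H bond, computed in the gas phase.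

How high is the saddle point between these two minima? The saddle point and the minima on both sides were optimised at B3LYP-D3(BJ)/def2-SVP, and every other level here is a single point on those structures. Throughout, the level is B3LYP-D3(BJ)/def2-SVP in the gas phase, the energies are given in electronic energy and a barrier is counted from the reactant at its lowest located minimum, unless something else is named. For this hydrogen shift, the geometry's own level yields a 15.1 kcal/mol barrier at B3LYP-D3(BJ)/def2-SVP in the gas phase, in electronic energy, above the reactant at its lowest located minimum.

What do the other levels give for the same saddle point? With the dispersion term left out, the calculation arrives at a 15.8 kcal/mol barrier at B3LYP/def2-SVP//B3LYP-D3(BJ)/def2-SVP in the gas phase, in electronic energy, above the reactant at its lowest located minimum. A change of functional on the same basis set brings a 16.7 kcal/mol barrier at ωB97X-D/def2-SVP//B3LYP-D3(BJ)/def2-SVP in the gas phase, in electronic energy, above the reactant at its lowest located minimum. A change of basis set, with the dispersion term kept, brings a 17.4 kcal/mol barrier at B3LYP-D3(BJ)/6-31G(d)//B3LYP-D3(BJ)/def2-SVP in the gas phase, in electronic energy, above the reactant at its lowest located minimum.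

What separates the two ends of the step? The geometry's own level yields a reaction energy of -44.6 kcal/mol at B3LYP-D3(BJ)/def2-SVP in the gas phase, in electronic energy, between the reactant and the product, each at its lowest located minimum. With the dispersion term left out, the hydrogen shift comes with a reaction energy of -43.2 kcal/mol at B3LYP/def2-SVP//B3LYP-D3(BJ)/def2-SVP in the gas phase, in electronic energy, between the reactant and the product, each at its lowest located minimum. The change of functional on the same basis set brings a reaction energy of -47.4 kcal/mol at ωB97X-D/def2-SVP//B3LYP-D3(BJ)/def2-SVP in the gas phase, in electronic energy, between the reactant and the product, each at its lowest located minimum. The change of basis set brings a reaction energy of -46.0 kcal/mol at B3LYP-D3(BJ)/6-31G(d)//B3LYP-D3(BJ)/def2-SVP in the gas phase, in electronic energy, between the reactant and the product, each at its lowest located minimum.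

How large is each shift of the barrier against the geometry's own level? The dispersion term comes up for the opening answer.

At B3LYP-D3(BJ)/def2-SVP, in electronic energy, the D3(BJ) dispersion term moves the barrier, counted from the reactant at its lowest located minimum, by 0.7 kcal/mol: the two values count as about the same.

And the change of functional on the same basis set? In electronic energy in the gas phase, the change from B3LYP-D3(BJ)/def2-SVP to ωB97X-D/def2-SVP//B3LYP-D3(BJ)/def2-SVP raises the barrier, counted from the reactant at its lowest located minimum, by 1.6 kcal/mol.

What remains is the change of basis set. In electronic energy in the gas phase, the change from B3LYP-D3(BJ)/def2-SVP to B3LYP-D3(BJ)/6-31G(d)//B3LYP-D3(BJ)/def2-SVP raises the barrier, counted from the reactant at its lowest located minimum, by 2.3 kcal/mol.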